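The methyl member: `C[CH:8]=[C:4]=O.Clc1ccccc1[CH:7]=[O:1]>>C[C@@H:8]1[C:4](=O)[O:1][C@@H:7]1c1ccccc1Cl`.

The fluoro member: `O=[C:4]=[CH:8]F.Clc1ccccc1[CH:7]=[O:1]>>O=[C:4]1[C@H:8](F)[C@H:7](c2ccccc2Cl)[O:1]1`.

The pair shown is made of two reactions of a single class: each time, from left to right as drawn, a [2+2] cycloaddition of a ketene with a carbonyl compound to a beta-lactone.

Both reactions start from the same aldehyde: a benzene ring with a chlorine on the ring carbon next to the one that holds C7, and O1 double-bonded to C7. Beside it on the left-hand side I see a ketene, with C8 double-bonded to C4 and C4 double-bonded to its own oxygen. So each left-hand side is two separate molecules, and each right-hand side is a single molecule built on a four-membered ring of C8, C4, O1 and C7. No atom leaves. Two bonds on the right-hand side are absent on the left: C8-C7 and C4-O1, both new. Two double bonds are gone: C8-C4 drops to a single bond, and C7-O1 drops to a single bond. The one group that differs between the two members is the group on C8: a methyl group in the methyl member, a fluorine atom in the fluoro member. On the left-hand side that group sits directly on C8, the end carbon of the ketene and an atom whose bonds change. On the right-hand side it sits on the same atom, now a ring carbon bonded to C4 and C7.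

Either member's reaction energy is a difference between the separate, relaxed molecules of the two sides: right-hand side less left-hand side; reaction energies are ranked with their signs, the more negative being the lower, and not ranked at 1.0 kcal/mol or less apart; the four reaction energies are electronic energies, computed for the gas phase; the same structures, those optimised at B3LYP-D3(BJ)/def2-SVP, are used at both levels.

The methyl member's reaction energy at M06-2X/def2-TZVP amounts to -33.1 kcal/mol, the fluoro member's to -42.7 kcal/mol: the fluoro member is lower in reaction energy by 9.6 kcal/mol.

For the reaction energy at ωB97M-V/def2-TZVP the calculation returns -34.9 kcal/mol for the methyl member and -44.2 kcal/mol for the fluoro member: a difference of 9.3 kcal/mol, and the fluoro member lies lower.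

The difference, the fluoro member's reaction energy less the methyl member's, is what a formal exchange would cost or give: the fluoro member's reaction forwards together with the methyl member's backwards.

Putting ωB97M-V/def2-TZVP in place of M06-2X/def2-TZVP shifts the methyl member's reaction energy by -1.8 kcal/mol and the fluoro member's by -1.5 kcal/mol; the difference reads -9.6 kcal/mol at M06-2X/def2-TZVP and -9.3 kcal/mol at ωB97M-V/def2-TZVP and so changes by 0.3 kcal/mol.

The count for this class covers 461 pairs built from 357 reactions: signs aside, the median is 1.6 kcal/mol for a reaction energy's shift and 0.3 kcal/mol for a difference's change, and 0.5 kcal/mol bounds the change in eight pairs out of ten; a lower member is named at M06-2X/def2-TZVP in 388 pairs; at ωB97M-V/def2-TZVP that member stays lower in 384, gives way in none, and the call is too close in 4; this pair is one of the pairs counted for the class.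

Looking ahead to the next pair of this class, estimate the difference at ωB97M-V/def2-TZVP by the one at M06-2X/def2-TZVP; eight times out of ten the two lie within 0.5 kcal/mol; of the 388 ranked pairs the ranking survives in 384; for a single reaction energy the median shift is 1.6 kcal/mol: at least twice a difference's 0.3 kcal/mol; whether either level is right in itself, these counts do not say.

For this pair the rule is off by 0.3 kcal/mol, a miss within the 0.5 kcal/mol that covers eight pairs in ten; and the fluoro member keeps the lower reaction energy from M06-2X/def2-TZVP to ωB97M-V/def2-TZVP.

How often such an estimate holds was counted on some computed cases of the class; for further cases it may hold less often.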